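`CC(C)[C:3](C)=[C:8]=O.CCC[CH:1]=[O:5]>>CCC[C@@H:1]1[C@@:3](C)(C(C)C)[C:8](=O)[O:5]1`

`CO[C:3](C)=[C:8]=O.CCC[CH:1]=[O:5]>>CCC[C@H:1]1[C@:3](C)(OC)[C:8](=O)[O:5]1`

The two reactions shown share their class: either one, taken from left to right as drawn, is a [2+2] cycloaddition of a ketene with a carbonyl compound to a beta-lactone.

Both the isopropyl member and the methoxy member have the same aldehyde on the left-hand side, with C1 as its carbonyl carbon and O5 as its carbonyl oxygen. Beside it stands a ketene, in which C3 is double-bonded to C8. The right-hand side of each reaction is one molecule, built on a four-membered ring. Its ring atoms run C1, C3, C8, O5, and C8 is the carbonyl carbon of the lactone. The ring has two bonds that the left-hand side lacks: C3-C1 forms and C8-O5 forms. Of the double bonds drawn on the left, C3-C8 drops to a single bond, and C1-O5 drops to a single bond.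

The one group changed from member to member stands on C3. The isopropyl member has an isopropyl group there, attached through carbon, and the methoxy member has a methoxy group, attached through oxygen. On the left-hand side this group sits directly on C3, an atom whose bonds change, as a substituent of the ketene's carbon-carbon double bond. On the right-hand side it sits on that same atom, now a ring carbon bonded to C1 and C8, and it shares C3 with a methyl group.

A difference of 1.0 kcal/mol or less is too close to call; above that, the lower reaction energy is the more negative or less positive one; what is compared throughout is the electronic reaction energy in the gas phase; one definition serves both members: right-hand side less left-hand side, taken between the separate, relaxed molecules of the two sides; the same structures, those optimised at B3LYP-D3(BJ)/def2-SVP, are used at both levels.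

Taken at M06-2X/def2-TZVP, the reaction energy is -33.7 kcal/mol in the isopropyl member's case and -41.3 kcal/mol in the methoxy member's: a difference of 7.6 kcal/mol, and the methoxy member lies lower.

At ωB97M-V/def2-TZVP the reaction energy of the isopropyl member is -36.0 kcal/mol and that of the methoxy member -43.3 kcal/mol: the methoxy member is lower in reaction energy by 7.3 kcal/mol.

Run the methoxy member's reaction forwards and the isopropyl member's backwards, on paper: the energy of that exchange is the methoxy member's reaction energy less the isopropyl member's.

As the level changes, the isopropyl member's reaction energy shifts by -2.3 kcal/mol, the methoxy member's by -2.0 kcal/mol; that takes the difference from -7.6 kcal/mol to -7.3 kcal/mol: a change of 0.3 kcal/mol.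

The count for this class covers 461 pairs built from 357 reactions: a reaction energy shifts by 1.6 kcal/mol in the median, a difference by 0.3 kcal/mol (sizes only); eight in ten differences change by 0.5 kcal/mol at most; ranking is possible at M06-2X/def2-TZVP for 388 pairs: at ωB97M-V/def2-TZVP the ranking comes out the same in 384, opposite in none, too close to call in 4; this pair is part of that count.

If the pair is a new one of this class, carry the difference at M06-2X/def2-TZVP over unchanged; eight times out of ten the difference at ωB97M-V/def2-TZVP lies within 0.5 kcal/mol of that; of the 388 ranked pairs the ranking survives in 384; one reaction energy alone shifts by 1.6 kcal/mol in the median, at least double the 0.3 kcal/mol of a difference; the counts compare one setting with the other and give no verdict on either level.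

For this pair the rule is off by 0.3 kcal/mol, a miss within the 0.5 kcal/mol that covers eight pairs in ten; the methoxy member stays the lower member, at M06-2X/def2-TZVP and at ωB97M-V/def2-TZVP.

How often such an estimate holds was counted on some computed cases of the class; for further cases it may hold less often.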